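`C/[N+:1]([CH2-:9])=[CH:6]/[C:2](C)=O.C[CH:8]=[CH2:7]>>C[N:1]1[CH2:9][CH2:7][C@@H:8](C)[C@H:6]1[C:2](C)=O`

`C/[N+:1]([CH2-:9])=[CH:6]/[C:2](C)=O.N#CC[CH:8]=[CH2:7]>>C[N:1]1[CH2:9][CH2:7][C@H:8](CC#N)[C@@H:6]1[C:2](C)=O`

One class holds both reactions shown: taken from left to right as drawn, either one is a 1,3-dipolar cycloaddition of an azomethine ylide to an alkene.

The single change between the two members is the group on C8: a methyl group in the methyl member, a cyanomethyl group in the cyanomethyl member. On the left-hand side of each stand two molecules. One is the azomethine ylide, common to both members, in which N1 bears a methyl group, is double-bonded to C6 and singly bonded to C9; N1 carries the positive formal charge, C9 the negative one, and C6 bears an acetyl group through C2. The other is the alkene, with its double bond between C8 and C7. On the right-hand side stands one neutral molecule with a five-membered ring that holds one nitrogen atom. Two new bonds appear there, C6-C8 and C9-C7, and through them the ring closes, running N1, C9, C7, C8, C6. The C8-C7 double bond drops to a single bond, the double bond from N1 to C6 does likewise, and both formal charges are gone. No two atoms bonded on the left-hand side are parted on the right-hand side. The changed group sits directly on C8 on both sides: on an alkene carbon on the left-hand side, on a ring carbon bonded to C6 and C7 on the right-hand side. In the cyanomethyl member the cyano group stands one carbon further off, joined to C8 through a methylene carbon.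

Neither the kind of energy nor the medium changes: each number is an electronic reaction energy in the gas phase; a reaction energy is, for both members, the difference between the separate, relaxed molecules of the two sides, left-hand side subtracted from right-hand side; reaction energies are ranked with their signs, the more negative being the lower, and not ranked at 1.0 kcal/mol or less apart; reactants and products keep the structures optimised at B3LYP-D3(BJ)/def2-SVP, at whichever level their energy is computed.

The reaction energies at B3LYP/def2-SVP are -42.5 kcal/mol (the methyl member) and -43.6 kcal/mol (the cyanomethyl member); the two differ by 1.1 kcal/mol, with the cyanomethyl member the lower.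

For the reaction energy at B3LYP-D3(BJ)/def2-SVP the calculation returns -50.8 kcal/mol for the methyl member and -52.2 kcal/mol for the cyanomethyl member; the cyanomethyl member's reaction energy is the lower of the two, by 1.4 kcal/mol.

Subtracting the methyl member's reaction energy from the cyanomethyl member's gives the energy of a formal exchange: the cyanomethyl member's reaction forwards, the methyl member's backwards.

The shifts from B3LYP/def2-SVP to B3LYP-D3(BJ)/def2-SVP are -8.3 kcal/mol (the methyl member) and -8.6 kcal/mol (the cyanomethyl member); that takes the difference from -1.1 kcal/mol to -1.4 kcal/mol: a change of 0.3 kcal/mol.

For 603 counted pairs from 487 reactions of the class, one reaction energy shifts by 7.7 kcal/mol and a pair's difference by 0.8 kcal/mol (median sizes); in eight pairs out of ten the difference changes by 1.4 kcal/mol at most; of 487 pairs with a lower member at B3LYP/def2-SVP, that member is still the lower at B3LYP-D3(BJ)/def2-SVP in 442, the other one in 2, and the call is too close in 43; the pairs counted for the class include this pair.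

Looking ahead to the next pair of this class, the difference at B3LYP/def2-SVP serves as the estimate at B3LYP-D3(BJ)/def2-SVP, to within 1.4 kcal/mol eight times out of ten; the lower member stays the lower in 442 of 487 pairs that can be ranked; single reaction energies are shifted at least twice as much, 7.7 kcal/mol against 0.8 kcal/mol in the median; agreement between the two settings is counted; the accuracy of either level is a separate matter.

Held against that rule, this pair's difference changes by 0.3 kcal/mol, within the rule's 1.4 kcal/mol; the cyanomethyl member stays the lower member, at B3LYP/def2-SVP and at B3LYP-D3(BJ)/def2-SVP.

How often such an estimate holds was counted on some computed cases of the class; for further cases it may hold less often.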